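Start with the bonds that have to be made and broken in `COC(=O)[C:6]1=[C:9](c2ccc(Cl)cc2)[C@H:8]2O[C@@H:5]1[CH:3]=[CH:7]2>>COC(=O)[C:6]#[C:9]c1ccc(Cl)cc1.o1[cH:8][cH:7][cH:3][cH:5]1`: C8-C9 and C5-C6 break, and no pair of atoms gains a new bond. As drawn, from left to right, this step is a retro-Diels-Alder loss of an alkyne from a 7-oxanorbornadiene to a furan.

What is the reactant, atom by atom? You have a bicycle of six ring carbons and one oxygen. C5 and C8 are the bridgeheads; each bears one hydrogen, and the oxygen links them. Two carbon bridges also run between these atoms. One is made of C3 and C7, joined by a double bond, with C3 bonded to C5 and C7 bonded to C8. The other is made of C6 and C9, also joined by a double bond, with C6 bonded to C5 and C9 bonded to C8. Now count the rings as drawn: the six carbons make a six-membered ring, and the oxygen closes two five-membered rings, one through each carbon bridge.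

What do the reacting atoms carry beyond that? C6 bears the methyl ester group, and C9 bears the para-chlorophenyl group. C3 and C7 each bear one hydrogen. Both carbon-oxygen bonds stay.

And what do you have on the right? Two molecules. In the alkyne, C6-C9 rises to a triple bond, with the ester group on C6 and the aryl group on C9. The other molecule is furan, a five-membered ring of the oxygen with C5, C3, C7 and C8, in which C8-C7 and C3-C5 rise to double bonds and C7-C3 drops to a single bond.

Barriers from the reactant at its lowest located minimum, in electronic energy, in the gas phase, on geometries optimised at B3LYP-D3(BJ)/def2-SVP. Between B3LYP-D3(BJ)/def2-SVP and ωB97M-V/def2-TZVP this step's barrier moves by +5.7 kcal/mol: from 35.6 kcal/mol to 41.3 kcal/mol. Over 153 steps of the class, computed alike, that change has a median of +5.4 kcal/mol; its middle eight tenths run from +3.9 kcal/mol to +7.1 kcal/mol: this step lies inside that span. What to allow for on a next step of this class computed alike: 1.7 kcal/mol around the barrier at B3LYP-D3(BJ)/def2-SVP with the class's median added, as in eight of ten or more of these steps. For this step the sum is 41.0 kcal/mol and the barrier at ωB97M-V/def2-TZVP 41.3 kcal/mol: 0.3 kcal/mol apart, within the allowance.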